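`C[C:3](C)=[C:6]=O.CC(C)[CH:2]=[C:7]=O`

Two methyl groups sit on C3 of the ketene `C[C:3](C)=[C:6]=O`, while C2 of the ketene `CC(C)[CH:2]=[C:7]=O` carries an isopropyl group and one hydrogen. The reaction as drawn is `C[C:3](C)=[C:6]=O.CC(C)[CH:2]=[C:7]=O>>CC(C)[C@@H:2]1[C:6](=O)[C:3](C)(C)[C:7]1=O`. As drawn, from left to right, this step is a [2+2] cycloaddition of two ketenes to a cyclobutane-1,3-dione. C6 is the carbonyl carbon of the dimethyl-substituted ketene and is double-bonded to C3; C7 is the carbonyl carbon of the isopropyl-substituted ketene and is double-bonded to C2. The two molecules of the reactant side stand against one molecule on the product side, `CC(C)[C@@H:2]1[C:6](=O)[C:3](C)(C)[C:7]1=O`. Two bonds form, and each of them joins one ketene to the other. C3-C7 is a new bond, linking the carbon with the two methyl groups to the carbonyl carbon of the isopropyl-substituted ketene. C6-C2 is a new bond as well, linking the carbonyl carbon of the dimethyl-substituted ketene to the carbon with the isopropyl group. C3-C6 drops to a single bond, and C2-C7 drops to a single bond. Each ketene supplies two adjacent ring atoms: C3 and C6 from one, C2 and C7 from the other. In the ring of four carbon atoms, C6 and C7 lie across from each other, separated by C3 on one side and C2 on the other. The class is one in which two molecules become one; geometries, harmonic frequencies and energies are all computed at B3LYP-D3(BJ)/def2-SVP in the gas phase; both reaction energies are taken between the separate, relaxed molecules of the two sides, the reactant side's energy being taken off the product side's. For this step the calculation gives a reaction energy of -33.0 kcal/mol in electronic energy and of -29.5 kcal/mol with zero-point energy: its correction is +3.5 kcal/mol. The correction is a change in zero-point energy, the energy that every vibration keeps even at absolute zero: two molecules end as one, so free motion has turned into further vibrations, and the product side holds more zero-point energy. Taking every class together, over 22,029 computed steps in which two molecules become one, none larger than 28 non-hydrogen atoms, +4.5 kcal/mol is the median correction, and from +3.4 kcal/mol to +5.6 kcal/mol lie four in five; for a similar step of a class not counted here: add 4.5 kcal/mol to its electronic reaction energy; margin 1.1 kcal/mol. That margin comes from the classes counted, most of them cycloadditions, and holds less often outside them. Within the class, over 52 counted steps, the correction has its median at +3.4 kcal/mol; +3.2 kcal/mol to +3.7 kcal/mol holds four of five; the step told here stands inside that range. Knowing the class sharpens the estimate: add 3.4 kcal/mol to the electronic reaction energy of a further step to reach the one with zero-point energy, margin 0.3 kcal/mol, as far as that range reaches from the median; neither margin says how accurate a reaction energy is at this level: each measures the spread of the correction. Worked on this step, the rule by the count of molecules gives -28.5 kcal/mol; computed: -29.5 kcal/mol; 1.0 kcal/mol apart, inside the count's margin of 1.1 kcal/mol. The class's rule on this step: -33.0 kcal/mol plus 3.4 kcal/mol gives -29.6 kcal/mol, 0.1 kcal/mol from the computed -29.5 kcal/mol, inside the class's margin of 0.3 kcal/mol; the nearer estimate is the class's.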